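Bonds to make and break, by label, all from this drawing: `CCC[C:4]#[N+:5][S-:8].c1cc([C:9]#[CH:3])ccn1>>CCC[c:4]1[n:5][s:8][cH:3][c:9]1-c1ccncc1`.

As drawn, from left to right, this step is a 1,3-dipolar cycloaddition of a nitrile sulfide to an alkyne.

Note to self, start with the list. Two bonds form: C4-C9 and S8-C3. Nothing on the list breaks outright; the other two entries, C4-N5 and C9-C3, are changes of bond order.

The nitrile sulfide is a short chain. A propyl group sits on C4, C4 is triple-bonded to N5, and N5 is bonded to S8. As drawn, N5 carries the formal plus charge and S8 the formal minus charge.

The alkyne is an ethynyl group on a pyridine ring. That ring has six members, one of them a ring nitrogen, and none of its atoms is labelled. C9 is the alkyne carbon attached to the ring, at the ring carbon opposite the ring nitrogen. C3 is the alkyne end and bears one hydrogen. C9-C3 is the triple bond.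

Now the pairing, which is easy to get backwards. C4, the propyl-bearing carbon, bonds to C9, the pyridine-bearing carbon. S8 bonds to C3, the hydrogen-bearing carbon.

New in the product is a five-membered isothiazole ring of C4, N5, S8, C3 and C9, with the formal charges gone. The nitrogen-sulfur bond of the nitrile sulfide is now a ring bond. With the ring written in localised bonds, C4-N5 drops to a double bond and C9-C3 drops to a double bond.

Both barriers count from the separated molecules, at B3LYP-D3(BJ)/def2-SVP in the gas phase, with geometries and harmonic frequencies of that level; in this class two molecules meet at the saddle point.

The energy that vibrations keep at absolute zero, the zero-point energy, differs between starting point and saddle point: that difference is added.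

This reaction's barrier: 4.0 kcal/mol in electronic energy, 4.7 kcal/mol with zero-point energy; the correction is +0.7 kcal/mol.

Four in five of 337 counted reactions of the class show a correction from +0.3 kcal/mol to +0.8 kcal/mol, median +0.5 kcal/mol.

Among these reactions a correction of +0.5 kcal/mol brought the electronic barrier to the one with zero-point energy, within a margin of 0.3 kcal/mol, in at least four cases in five.

Here: 4.0 kcal/mol plus 0.5 kcal/mol makes 4.5 kcal/mol, against 4.7 kcal/mol computed: 0.2 kcal/mol apart, inside the margin.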